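`C/[N:1]=[CH:8]/[CH:5]=[C:9](/c1cccc([N+](=O)[O-])c1)[O:6][C:4](C)=O`

The bond to be made is N1-C4 and the bond to be broken is O6-C4, in the reaction `C/[N:1]=[CH:8]/[CH:5]=[C:9](/c1cccc([N+](=O)[O-])c1)[O:6][C:4](C)=O>>C[N:1](/[CH:8]=[CH:5]\[C:9](c1cccc([N+](=O)[O-])c1)=[O:6])[C:4](C)=O`. As drawn, from left to right, this step is a 1,5-shift of an acyl group from oxygen to nitrogen. The reactant is an open-chain imine joined to an enol ester. N1 carries a methyl group and a double bond to C8. C8 and C5 each carry one hydrogen and are linked by a single bond, and C5 has a double bond to C9. C9 bears O6 and a phenyl ring, which has a nitro group meta to the ring carbon bonded to C9. O6 links C9 to C4. C4 is the carbon of an acetyl group: it carries a methyl group and a double-bonded oxygen that has no label. Along the chain, O6 and N1 are separated by three carbons, C9, C5 and C8. C4 keeps its methyl group and its unlabelled oxygen, and it exchanges O6 for N1 as a single-bonded neighbour. The chain between these two heteroatoms changes in the same step: N1-C8 drops to a single bond, C8-C5 rises to a double bond, C5-C9 drops to a single bond, and C9-O6 rises to a double bond. Every hydrogen stays on its carbon, and the only formal charges on either side are those of the nitro group. The product holds an amide and an aryl ketone in one molecule: N1 now bears the methyl carbon, C8 and C4, and C9 bears the phenyl ring, C5 and a double-bonded O6. The geometries come from B3LYP-D3(BJ)/def2-SVP; the barriers, electronic energies in the gas phase, count from the reactant at its lowest located minimum. This step's barrier is 7.5 kcal/mol at B3LYP-D3(BJ)/def2-SVP and 10.6 kcal/mol at ωB97M-V/def2-TZVP: it moves by +3.1 kcal/mol. Its class, 96 steps computed alike, has a median of +2.3 kcal/mol for that change, with eight of ten from +1.2 kcal/mol to +3.1 kcal/mol: this step lies at the upper edge of that span. What to allow for on a next step of this class computed alike: 1.1 kcal/mol around the barrier at B3LYP-D3(BJ)/def2-SVP with the class's median added, as in eight of ten or more of these steps. For this step too the sum came within the allowance: 9.8 kcal/mol, 0.8 kcal/mol from its barrier at ωB97M-V/def2-TZVP; taken as it is, the barrier at B3LYP-D3(BJ)/def2-SVP misses that at ωB97M-V/def2-TZVP by 3.1 kcal/mol; this step is one of the 96 steps counted.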